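What can be trusted before any number? Only the drawing: `CC(=O)c1ccc(COc2ccc(Cc3nnn[nH]3)cc2)[c:4]c1OC[CH:8]=[CH2:7]>>CC(=O)c1ccc(COc2ccc(Cc3nnn[nH]3)cc2)[c:4]2c1OC[CH:8][CH2:7]2`. C4 is a ring carbon that bears no substituent. One ring neighbour of C4 carries the ether oxygen of the allyl group, and the other carries the methylene of the benzylic ether. The acetyl group sits on the ring carbon next to the one bearing that allyl ether oxygen. C7 is the terminal methylene of the alkene, and C8 is the alkene carbon joined to the methylene on oxygen.

The drawing shows a six-membered ring closure by an aryl radical on an allyl group.

Which bonds have to change? C7-C4 forms, and C7-C8 falls to a single bond.

What could one say from the structures alone? The forecaster reasoned that an aryl radical is very reactive. It expected a strongly exothermic step and pictured an early transition state, slightly tightened by the ring. It thought the acetyl group and the benzylic ether substituent would have small electronic effects. The tether should add a cost, since it would have to bring the far end of the alkene to the radical orbital. The forecaster concluded that the barrier should lie above that of the intermolecular addition.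

What do the optimised structures say? The alkene bond comes with C7-C8 of length 1.32 Å at the path's reactant end and C7-C8 measuring 1.34 Å at the saddle point.

And the new bond? The saddle point geometry has a C7-C4 separation of 2.32 Å in the transition structure, and the product has C7-C4 at 1.51 Å at the end of the path.

The blind forecast of 2.30 Å for C7-C4 at the saddle is 0.02 Å shorter than the calculated value.

How high is the climb, and where does the step finish? For that, the terms must be fixed: barriers start from the starting minimum, in gas-phase electronic energy.

The source of structures and energies is OrbMol v2 (a neural network potential).

The computation finds a barrier of 8.9 kcal/mol. The path started from a single starting conformer.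

The blind guess of 8.5 kcal/mol for the barrier lies 0.4 kcal/mol under the calculated value.

The step finishes with a reaction energy that comes to -35.6 kcal/mol between the two end minima. The potential imitates ωB97M-V with def2-TZVPD.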